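`CC(=O)[N-:5][N+:3](C)=[CH2:6].Fc1ccc([C:1]#[CH:2])cc1>>CC(=O)[N:5]1[N:3](C)[CH2:6][C:1](c2ccc(F)cc2)=[CH:2]1`

`CC(=O)[N-:5][N+:3](C)=[CH2:6].COB(OC)[C:1]#[CH:2]>>COB(OC)[C:1]1=[CH:2][N:5](C(C)=O)[N:3](C)[CH2:6]1`

The two reactions shown share their class: either one, taken from left to right as drawn, is a 1,3-dipolar cycloaddition of an azomethine imine to an alkyne.

One group is all that separates the two drawings: the 4-fluorophenyl member has a 4-fluorophenyl ring on C1 of the alkyne, and the dimethoxyboryl member has a boron carrying two methoxy groups there. The left-hand side of each reaction holds two molecules. One is the same azomethine imine in both members: C6 is a methylene end, double-bonded to N3; N3 carries a methyl group and the positive charge; N5, bonded to N3, carries an acetyl group and the negative charge. The other is a terminal alkyne, with C1 triple-bonded to C2 and a hydrogen on C2. The right-hand side of each reaction is one neutral molecule with a five-membered ring made of N5, N3, C6, C1 and C2. Two bonds form: C6-C1 and N5-C2. No link between two atoms is lost outright. C6-N3 drops to a single bond, and C1-C2, triple on the left, is double on the right. The changed group sits directly on C1 on both sides, an atom whose bonds change: on the left it is on an alkyne carbon, on the right on a ring carbon. In the 4-fluorophenyl member, the fluorine stands on the benzene ring opposite the carbon bonded to C1. In the dimethoxyboryl member, the boron is bonded to C1 and each oxygen is bonded to the boron.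

Only the medium changes; the reaction energies stay electronic and at B3LYP-D3(BJ)/def2-SVP; reactants and products keep their gas-phase structures, and the solvent model is applied to these in a single-point calculation; one definition serves both members: right-hand side less left-hand side, taken between the separate, relaxed molecules of the two sides; lower means more negative or less positive, and a lower member is named only where the two differ by more than 1.0 kcal/mol.

The 4-fluorophenyl member has a reaction energy of -65.8 kcal/mol in the gas phase, the dimethoxyboryl member one of -63.3 kcal/mol; the two differ by 2.5 kcal/mol, with the 4-fluorophenyl member the lower.

The reaction energies in a conductor-like polarizable continuum model of acetonitrile are -62.2 kcal/mol (the 4-fluorophenyl member) and -58.2 kcal/mol (the dimethoxyboryl member); the 4-fluorophenyl member's reaction energy is the lower of the two, by 4.0 kcal/mol.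

Run the dimethoxyboryl member's reaction forwards and the 4-fluorophenyl member's backwards, on paper: the energy of that exchange is the dimethoxyboryl member's reaction energy less the 4-fluorophenyl member's.

Putting the conductor-like model of acetonitrile in place of the gas phase shifts the 4-fluorophenyl member's reaction energy by +3.6 kcal/mol and the dimethoxyboryl member's by +5.1 kcal/mol; the difference was +2.5 kcal/mol and becomes +4.0 kcal/mol: a change of 1.5 kcal/mol.

The count for this class covers 79 pairs built from 92 reactions: the median sizes are 5.1 kcal/mol for the shift of a reaction energy and 0.7 kcal/mol for the change of a difference; in eight pairs out of ten the change stays at 1.6 kcal/mol or less; a lower member can be named in the gas phase in 55 pairs: in the conductor-like model of acetonitrile the same member is lower in 52, the other in none, and the call is too close in 3; this pair is part of that count.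

In the case of one more pair from this class, no correction is applied: the difference in the gas phase is taken over in the conductor-like model of acetonitrile, and eight times out of ten that misses by 1.6 kcal/mol or less; the lower member stays the lower in 52 of 55 pairs that can be ranked; single reaction energies are shifted at least twice as much, 5.1 kcal/mol against 0.7 kcal/mol in the median; agreement between the two settings is counted; the accuracy of the continuum model is a separate matter.

For this pair the rule is off by 1.5 kcal/mol, a miss within the 1.6 kcal/mol that covers eight pairs in ten; in the gas phase as in the conductor-like model of acetonitrile, the lower reaction energy belongs to the 4-fluorophenyl member.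

How often such an estimate holds was counted on some computed cases of the class; for further cases it may hold less often.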